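What does it change when the 4-(trifluoromethyl)phenyl group on the alkyne partner is swapped for pentafluorophenyl?

Begin with the bonds in `[CH2:7]=[N+:3]=[N-:8].FC(F)(F)c1ccc(C[C:6]#[CH:1])cc1>>FC(F)(F)c1ccc(C[C:6]2=[CH:1][N:8]=[N:3][CH2:7]2)cc1`: C7-C6 and N8-C1 are the two that form, and with N3 they close a ring of five atoms. C7-N3 drops to a single bond, and C6-C1 drops to a double bond. The partner `C=[N+]=[N-]` is common to both reactions. The one change sits on the other partner, `[CH:1]#[C:6]Cc1ccc(C(F)(F)F)cc1` against `[CH:1]#[C:6]Cc1c(F)c(F)c(F)c(F)c1F`. Its aryl ring hangs on a methylene carbon, and that carbon is bonded to C6. The changed group is thus further off, with the methylene carbon between it and C6, an atom that gains a bond.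

Three things are open. How high is the barrier in each member? What do C7-C6 and N8-C1 look like at the transition state? Where does the step end?

The barrier comes first. For the energies in this answer, unless something else is named, an energy here is an electronic energy at ωB97M-V/def2-TZVP on geometries from B3LYP-D3(BJ)/def2-SVP in the gas phase and a barrier is counted from the complex of the two partners. Across the pair, going from the pentafluorophenyl member to the 4-(trifluoromethyl)phenyl member raises the barrier in electronic energy above the complex of the two partners at ωB97M-V/def2-TZVP//B3LYP-D3(BJ)/def2-SVP in the gas phase by 1.6 kcal/mol, from 19.3 kcal/mol to 20.9 kcal/mol.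

Now the transition state of each member. C6 carries the methylene carbon with the changed group, so the bond to ask about is C7-C6, then N8-C1 at the other end of the triple bond. How long is each one, how far has each come, and how evenly do they change? The bond orders are of Wiberg's kind, in the IAO basis, at B3LYP-D3(BJ)/def2-SVP. Set side by side, the two members are about the same in the C7-C6 distance, the N8-C1 distance, the mean share of their change in bond order that the two forming bonds have made and the synchronicity, all at the transition state. Where on the path does this point stand? The transition state is early in both members.

Next, the end of the step, the rings `FC(F)(F)c1ccc(CC2=CN=NC2)cc1` and `Fc1c(F)c(F)c(CC2=CN=NC2)c(F)c1F`. The reaction energy in electronic energy between the minima at the two ends of the path at ωB97M-V/def2-TZVP//B3LYP-D3(BJ)/def2-SVP in the gas phase for the pentafluorophenyl member, -54.5 kcal/mol, is lower than that for the 4-(trifluoromethyl)phenyl member, -52.3 kcal/mol.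

One question remains: what do the two members show at the level used for the geometries? The 4-(trifluoromethyl)phenyl member has a 19.2 kcal/mol barrier in electronic energy above the complex of the two partners at B3LYP-D3(BJ)/def2-SVP in the gas phase for the 4-(trifluoromethyl)phenyl member. The pentafluorophenyl member has an 18.0 kcal/mol barrier in electronic energy above the complex of the two partners at B3LYP-D3(BJ)/def2-SVP in the gas phase for the pentafluorophenyl member.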